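I begin with the frontier orbitals of the two molecules. Partner A is `[S-:8][N+:3]#[C:6]C1OCCO1`, which bears N3, C6 and S8, and partner B is `CC/[CH:1]=[N:7]/C`, which bears C1 and N7. I note the HOMO of partner A at -6.0 eV at B3LYP-D3(BJ)/def2-SVP and the HOMO of partner B at -6.7 eV at B3LYP-D3(BJ)/def2-SVP. For the empty levels I note the LUMO of partner A at -0.7 eV at B3LYP-D3(BJ)/def2-SVP and the LUMO of partner B at 0.0 eV at B3LYP-D3(BJ)/def2-SVP. Which filled level lies closer to which empty one? The gap from the HOMO of partner A to the LUMO of partner B at B3LYP-D3(BJ)/def2-SVP, 6.0 eV, and the gap from the HOMO of partner B to the LUMO of partner A at B3LYP-D3(BJ)/def2-SVP, 6.0 eV, are about the same. I move on to the structures.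

Now the whole step: `C1COC([C:6]#[N+:3][S-:8])O1.CC/[CH:1]=[N:7]/C>>CC[C@H:1]1[C:6](C2OCCO2)=[N:3][S:8][N:7]1C`. As drawn, from left to right, this step is a 1,3-dipolar cycloaddition of a nitrile sulfide to an imine. This way round is one of two ways in which these two partners could add; calculation alone does not settle which way such partners take in an experiment.

In partner A, C6 is triply bonded to N3, and N3 is bonded to S8. N3 bears the formal positive charge and S8 the formal negative charge. C6 also carries a ring with two oxygen atoms. In partner B, C1 is doubly bonded to N7. C1 carries an ethyl group and N7 a methyl group. Two bonds form: C6-C1 and S8-N7. C1-N7 drops to a single bond. C6-N3 is drawn double in the product. The product holds a new five-membered ring.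

How long are the new bonds at the saddle point? How far has each come? Which partner gives charge to the other? How high is the climb, and where does the step end? I take these in turn.

My yardstick is the product, with C6-C1 at 1.54 Å at the product end of the path and S8-N7 at 1.75 Å. The optimised saddle point has C6-C1 at 2.11 Å and S8-N7 at 2.56 Å at the transition state. Bond orders are Wiberg bond orders in the IAO basis and charges are IAO charges, at B3LYP-D3(BJ)/def2-SVP. The forming bonds show C6-C1 with a bond order of 0.36 at the transition state and S8-N7 with a bond order of 0.29. The existing links show C6-N3 with a bond order of 2.06 and C1-N7 with a bond order of 1.58. How far has each new bond come? C6-C1 stands at 38% of its change in bond order, and S8-N7 stands at 30% of its change in bond order. I also note a synchronicity of 0.88 at the transition state. Where does that place the saddle point? The saddle point is early, and the path has a single stage.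

Which way does charge flow? Partner A has given up 0.03 e of charge at the transition state, and partner B has taken up 0.03 e of charge at the transition state. On S8 I compare a charge of -0.08 e on S8 at the reactant end of the path with a charge of 0.12 e on S8 at the transition state. On N7 I compare a charge of -0.25 e on N7 at the reactant end of the path with a charge of -0.28 e on N7 at the transition state.

Now the energy. The level is ωB97M-V/def2-TZVP//B3LYP-D3(BJ)/def2-SVP in the gas phase, the energies are given in electronic energy and a barrier is counted from the separated molecules, unless something else is named. In the calculation, the climb to the saddle point is a 16.3 kcal/mol barrier in electronic energy above the separated molecules at ωB97M-V/def2-TZVP//B3LYP-D3(BJ)/def2-SVP in the gas phase. The step closes with a reaction energy that comes to -40.0 kcal/mol in electronic energy between the separate, relaxed molecules of the two sides at ωB97M-V/def2-TZVP//B3LYP-D3(BJ)/def2-SVP in the gas phase.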